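Read off the reaction as drawn, `[H]/N=[C:3](/C/[CH:7]=[N:5]/O)[NH2:9]>>[H]/N=[C:3]1/C[C@H:7]([NH2:9])[N:5]1O`, the four reacting atoms stand at the two ends of a short chain. At one end, C3 carries the amino nitrogen N9, an imino group with its hydrogen, and a methylene group; C3 is the central carbon of an amidine. The methylene group links C3 to C7. At the other end, C7 and N5 belong to an aldoxime: C7 carries one hydrogen and a double bond to N5, and N5 carries a hydroxyl group. The reactant is an open chain, with no ring and no formal charge. Its class: steps of two public data sets, computed anew, in which bonds between the same elements form, break and change their order in the same pattern.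

Which bonds change? N9-C7 forms, joining the amino nitrogen to the oxime carbon. C3-N5 forms, joining the oxime nitrogen to the amidine carbon. C3-N9 breaks, and C7-N5 drops to a single bond. Two bonds form and one breaks in the same step. The imino group, the hydroxyl group and the methylene group stand beside these changes, with none of their own bonds on the list.

Which atoms are linked at the saddle point? There the reacting atoms C3, N9, C7 and N5 form a ring of four atoms.

What is new in the product? `[H]/N=[C:3]1/C[C@H:7]([NH2:9])[N:5]1O` holds a ring of four atoms that the open chain does not have: C3, the methylene carbon, C7 and N5. C3 now bears N5 beside its imino group, C7 bears the amino group of N9 and is a stereocentre as drawn, and N5 bears its hydroxyl group between two ring carbons.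

Both barriers are electronic energies in the gas phase, counted from the minimum at the reactant end of the path, on geometries from B3LYP-D3(BJ)/def2-SVP. 83.6 kcal/mol at M06-2X/def2-TZVP, 82.3 kcal/mol at ωB97M-V/def2-TZVP: this step's barrier moves by -1.3 kcal/mol between the two. For that change the class's median is -0.8 kcal/mol over 101 steps computed alike; eight of ten lie between -1.9 kcal/mol and +0.4 kcal/mol; this step lies inside that span. The barrier at M06-2X/def2-TZVP with the class's median added came within 1.2 kcal/mol of the barrier at ωB97M-V/def2-TZVP in eight of ten or more of these steps: allow for as much on a next step of the class. For this step the sum is 82.8 kcal/mol and the barrier at ωB97M-V/def2-TZVP 82.3 kcal/mol: 0.5 kcal/mol apart, within the allowance; with nothing added the two barriers lie 1.3 kcal/mol apart; this step is one of the 101 steps counted.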